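`O=[C:9]1[O:4][C@@H:3]2[CH:5]=[CH:6][C@@:10]1(F)[CH:7]=[C:11]2c1ncco1`

The bonds to be broken are C10-C9 and C3-O4 in `O=[C:9]1[O:4][C@@H:3]2[CH:5]=[CH:6][C@@:10]1(F)[CH:7]=[C:11]2c1ncco1>>O=[C:9]=[O:4].F[c:10]1[cH:6][cH:5][cH:3][c:11](-c2ncco2)[cH:7]1`. The step drawn here, read from left to right, is a retro-Diels-Alder loss of carbon dioxide from the bicyclic adduct of a 2-pyrone and an alkyne. The adduct has two bridgehead carbons, C3 and C10, joined by three bridges of two atoms each. One bridge is the ester unit: C9 carries the carbonyl oxygen and is bonded to C10, and O4 is bonded to C3. The other two bridges are the double bonds C6-C5 and C7-C11, with C5 and C11 bonded to C3, and C6 and C7 bonded to C10. Bridgehead C3 carries one hydrogen, and bridgehead C10 carries fluorine. C5, C6 and C7 each carry one hydrogen. C11 carries an oxazole ring, attached through the ring carbon between its nitrogen and its oxygen. Breaking C10-C9 and C3-O4 frees the ester bridge as carbon dioxide, in which O4-C9 rises to a double bond and C9 bears two double-bonded oxygens. What is new in the other product is a benzene ring made of C3, C5, C6, C10, C7 and C11. In it, C10-C6, C10-C7, C5-C3 and C3-C11, drawn single in the adduct, gain double-bond character. C3 now bears one hydrogen and no oxygen, and C10 bears fluorine, meta to the oxazole ring on C11. On geometries from B3LYP-D3(BJ)/def2-SVP throughout: electronic energies in the gas phase, with barriers from the reactant at its lowest located minimum. This step's barrier is 14.2 kcal/mol at B3LYP-D3(BJ)/def2-SVP and 18.9 kcal/mol at ωB97M-V/def2-TZVP: it moves by +4.7 kcal/mol. Among the 357 steps of its class computed alike the median move is +4.8 kcal/mol; between +4.3 kcal/mol and +5.3 kcal/mol lie eight of ten: this step lies inside that span. For a next step of this class computed alike, add the class's median to its barrier at B3LYP-D3(BJ)/def2-SVP and allow 0.5 kcal/mol either way for the barrier at ωB97M-V/def2-TZVP: eight of ten or more of the counted steps lay inside. If nothing is added, this step's barrier at B3LYP-D3(BJ)/def2-SVP is 4.7 kcal/mol off the one at ωB97M-V/def2-TZVP; the sum with the median, 19.0 kcal/mol, is 0.1 kcal/mol off, within the allowance. This step belongs to the 357 steps counted.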